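`CC[C:5](C)=[C:3]=O.CC[C:7](C)=[C:9]=O`

Both reactions start from two ketene partners, and the partner `CCC(C)=C=O` is common to them, with an ethyl and a methyl group on C7 and the carbonyl carbon C9 bonded to it. The other partner also has a methyl group on C5, next to its carbonyl carbon C3. The one difference is the remaining group on C5: an ethyl group in the ethyl member, `CCC(C)=C=O`, and a chloro group in the chloro member, `C[C:5](Cl)=[C:3]=O`. In each reaction C5-C9 forms and C3-C7 forms, and each new bond joins a substituted carbon of one partner to the carbonyl carbon of the other. The product is a four-membered ring carrying two carbonyl groups. The varied group stands directly on C5, an atom that gains a bond.

Two questions are open. What does the exchange of ethyl for chloro do to the barrier? And what does it do to each new bond at the transition state?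

Unless something else is named, an energy here is an electronic energy at ωB97M-V/def2-TZVP on geometries from B3LYP-D3(BJ)/def2-SVP in the gas phase, and a barrier is counted from the separated molecules. In the calculation, from the ethyl member to the chloro member the barrier in electronic energy above the separated molecules at ωB97M-V/def2-TZVP//B3LYP-D3(BJ)/def2-SVP in the gas phase goes up by 2.8 kcal/mol, from 18.4 kcal/mol to 21.2 kcal/mol. For comparison, the geometry step of the calculation has it that the barrier in electronic energy above the separated molecules at B3LYP-D3(BJ)/def2-SVP in the gas phase for the chloro member, 15.5 kcal/mol, is higher than that for the ethyl member, 14.3 kcal/mol.

Now the two transition states, one bond at a time. The bond to ask about next is C5-C9, which ends on the carbon that carries the varied group. In the optimised structures, C5-C9 at the transition state of the ethyl member, 1.67 Å, is shorter than that bond at the transition state of the chloro member, 1.86 Å. Then comes C3-C7, whose carbon C3 stands next to the varied position: C3-C7 at the transition state of the chloro member, 2.89 Å, is longer than that bond at the transition state of the ethyl member, 2.68 Å.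

How far has each bond come? By bond order is meant the Wiberg bond order in the IAO basis, at B3LYP-D3(BJ)/def2-SVP. At the transition state of the ethyl member, C3-C7 is less advanced than C5-C9, and at the transition state of the chloro member, C5-C9 is further along than C3-C7. How evenly do the two bonds change within each member? Computed as a synchronicity, the synchronicity at the transition state of the ethyl member, 0.30, is larger than that at the transition state of the chloro member, 0.23. Where does each transition state stand on its path? Here the transition state of the ethyl member is central, and the transition state of the chloro member is early.

Where does each step end? The computed result is that the reaction energy in electronic energy between the separate, relaxed molecules of the two sides at ωB97M-V/def2-TZVP//B3LYP-D3(BJ)/def2-SVP in the gas phase for the chloro member, -37.4 kcal/mol, is lower than that for the ethyl member, -34.4 kcal/mol.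

One quantity remains, the average over the two new bonds: the mean share of their change in bond order that the two forming bonds have made at the transition state of the chloro member, 32%, is smaller than that at the transition state of the ethyl member, 46%. Does this mean share go along with the barrier in this pair?

In this pair the lower barrier in electronic energy above the separated molecules at ωB97M-V/def2-TZVP//B3LYP-D3(BJ)/def2-SVP in the gas phase goes with the larger mean share of their change in bond order that the two forming bonds have made at the transition state.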